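The reaction `[H]/N=N\[C:2](C[CH2:4][C:7](C)(C)[CH3:6])=[O:9]>>C[C:7](C)=[CH2:6].[H]/N=N\[C:2]1([OH:9])C[CH2:4]1` asks for two bonds to be made, C4-C2 and O9-H6, and two to be broken, C7-C4 and C6-H6. In the same step C7-C6 rises to a double bond and C2-O9 drops to a single bond. What has to be known about the atoms that carry these bonds? In `[H]/N=N\[C:2](=[O:9])C[CH2:4][C:7](C)(C)[CH3:6]`, C2 is the carbonyl carbon, bonded to O9, to a nitrogen and to a methylene carbon. C4 is bonded to that methylene carbon, which stands between C2 and C4 as drawn. C4 is joined in turn to C7, a quaternary carbon with two methyl groups and the methyl carbon C6. H6 is one of the hydrogens on C6.

The alkene `[CH2:6]=[C:7](C)C` keeps C7, C6 and the two methyl groups on C7. The other product, `[H]/N=N\[C:2]1([OH:9])C[CH2:4]1`, keeps C2 with its nitrogens and holds a ring of three carbons: C2, the methylene carbon and C4. The former H6 now sits on O9. At the transition state the reacting atoms form a ring of six atoms.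

A drawing names the bonds that change and leaves the rest open. How high does the path climb? Where on it does the transition state lie? And do the bonds change together or one after the other?

Any height needs its terms stated. Barriers are counted from the minimum at the reactant end of the path; unless something else is named they are given in electronic energy, in the gas phase, at B3LYP-D3(BJ)/def2-SVP. The bonds need a measure as well: by bond order is meant the Wiberg bond order in the IAO basis.

Now to the molecule on the path. There are four things to inspect: the gap between C4 and C2, the gap between O9 and H6, and the two bonds that have to go, C7-C4 and C6-H6. In the calculation, 3% into the stretch of the path in which the bonds change, the electronic energy at B3LYP-D3(BJ)/def2-SVP in the gas phase stands at 41.6 kcal/mol above the minimum at the reactant end of the path; C4-C2 is 2.26 Å long (bond order 0.07), O9-H6 is 1.96 Å long (0.03), C7-C4 is 1.84 Å long (0.90), C6-H6 is 1.09 Å long (0.93).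

The next thing to establish is the top of the climb. How high is it? The calculation finds a 76.8 kcal/mol barrier in electronic energy above the minimum at the reactant end of the path at B3LYP-D3(BJ)/def2-SVP in the gas phase. Beside it stands an 85.1 kcal/mol barrier in electronic energy above the minimum at the reactant end of the path at ωB97M-V/def2-TZVP//B3LYP-D3(BJ)/def2-SVP in the gas phase. Where does that summit lie? The transition state comes at 71% of the stretch of the path in which the bonds change, and judged by how far the bond changes have come, the transition state is central. How many stages does the path have? The path has a single stage.

That leaves the sequence, and each bond has to be asked about separately. Does the loss of C7-C4 come apart from the transfer of H6? Along the path C7-C4 changes before C6-H6, and along the path O9-H6 lags behind C7-C4. How far apart do they lie? C7-C4 is half changed at 55% of the stretch of the path in which the bonds change, and C6-H6 is half changed at 81% of that stretch. And what of the two bonds to H6? Along the path C6-H6 and O9-H6 change together.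

One place on the far side of the summit remains to inspect, with the same four bonds in view. The calculation has it that 74% into the stretch of the path in which the bonds change, the electronic energy at B3LYP-D3(BJ)/def2-SVP in the gas phase stands at 76.5 kcal/mol above the minimum at the reactant end of the path; C4-C2 is 1.79 Å long (bond order 0.57), O9-H6 is 1.49 Å long (0.23), C7-C4 is 2.59 Å long (0.23), C6-H6 is 1.20 Å long (0.65). The point at 74% of that stretch is not the path's end: its energy stands 40.7 kcal/mol above the minimum at the product end of the path. Next comes a reaction energy in electronic energy between the minima at the two ends of the path at B3LYP-D3(BJ)/def2-SVP in the gas phase that comes to 35.8 kcal/mol.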